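`CC(=O)[C:4]1([Se@@:8](C)=[O:5])CC[CH2:1]1`

Two groups sit on C4 in the four-membered ring of `CC(=O)[C:4]1([Se@@:8](C)=[O:5])CC[CH2:1]1`: an acetyl group and a selenium atom, Se8, which bears a methyl group and the oxygen O5. Next to C4 in the ring stands C1, a methylene carbon that carries H1. The step as drawn is `CC(=O)[C:4]1([Se@@:8](C)=[O:5])CC[CH2:1]1>>CC(=O)[C:4]1=[CH:1]CC1.C[Se:8][OH:5]`. Reading the two sides against each other, H1-O5 forms, H1-C1 breaks and C4-Se8 breaks, while C1-C4 rises to a double bond and Se8-O5 drops to a single bond. The acetyl group stays on C4 in `CC(=O)C1=CCC1`, and the selenium leaves in `C[Se]O`.

The step drawn here, read from left to right, is a selenoxide syn elimination.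

The saddle point and the minima on both sides were optimised at B3LYP-D3(BJ)/def2-SVP, and the other two levels enter as single points on those geometries. At the saddle point the reacting atoms form a ring of five atoms, and the arrangement is s-trans: the carbonyl group on C4 has its oxygen on the side of its bond to C4 away from the forming double bond C1-C4. How high is the barrier at each level? What does each level give for the reaction energy? How far does a number shift from one level to another?

The level is B3LYP-D3(BJ)/def2-SVP in the gas phase, the energies are given in electronic energy and a barrier is counted from the reactant at its lowest located minimum, unless something else is named. The optimised structures themselves give a barrier of 19.5 kcal/mol in electronic energy above the reactant at its lowest located minimum at B3LYP-D3(BJ)/def2-SVP in the gas phase. The first single point yields a barrier of 20.5 kcal/mol in electronic energy above the reactant at its lowest located minimum at B3LYP/6-31G(d)//B3LYP-D3(BJ)/def2-SVP in the gas phase. The second single point yields a barrier of 26.8 kcal/mol in electronic energy above the reactant at its lowest located minimum at M06-2X/6-31G(d)//B3LYP-D3(BJ)/def2-SVP in the gas phase.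

The two sides of the step come next. For the optimised structures the calculation gives a reaction energy of 8.0 kcal/mol in electronic energy between the separate, relaxed molecules of the two sides at B3LYP-D3(BJ)/def2-SVP in the gas phase. The first single point yields a reaction energy of 0.0 kcal/mol in electronic energy between the separate, relaxed molecules of the two sides at B3LYP/6-31G(d)//B3LYP-D3(BJ)/def2-SVP in the gas phase. The second single point yields a reaction energy of 6.5 kcal/mol in electronic energy between the separate, relaxed molecules of the two sides at M06-2X/6-31G(d)//B3LYP-D3(BJ)/def2-SVP in the gas phase.

That leaves the shift of the barrier against the geometry's own level. From B3LYP-D3(BJ)/def2-SVP to M06-2X/6-31G(d)//B3LYP-D3(BJ)/def2-SVP the barrier, counted from the reactant at its lowest located minimum, rises by 7.3 kcal/mol; both barriers are in electronic energy in the gas phase.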